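Let us begin with what the forecaster has in front of it, and what it lacks. It has the two drawn structures, `N/[CH:7]=[C:3](\N)C[O:9][CH:5]=O` going to `N[C@@H:7]([CH:5]=O)[C@@:3]1(N)C[O:9]1`, the list of bonds that change, and the method and medium to be used. It has no geometry, no energy, no bond order.

We can read the drawing ourselves. In the reactant O9 joins a methylene group to the formyl carbon C5. The methylene group hangs on C3, and C3 is double-bonded to C7. Each of the two alkene carbons carries an amino group. In the product the formyl group stands on C7 as an aldehyde, and O9 sits in a three-membered ring with C3 and the methylene carbon. So C5-C7 forms, C3-O9 forms, C5-O9 breaks, and C3-C7 drops to a single bond. The four reacting atoms C5, C7, C3 and O9 make up a ring of four atoms at the saddle point.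

Now the reasoning from the structures alone. The forecaster reasoned that C7 would push toward the carbonyl carbon C5, and that the freed O9 would close onto C3 in the same flow of electrons. It expected the step to be costly all the same. The forecaster argued that the reactant would give up the conjugation of its amino groups with the double bond and an ordinary ester, and that it would get a three-membered ether and a free aldehyde in return. The forecaster concluded that the step should be uphill, so the transition state should look like the product. It also thought that the small cyclic array should be awkward to reach, and that this should add to the cost. The forecaster judged that the amino groups might help by steadying positive character at C3, but that this help should fall short of making the step easy. For the geometry it pictured a new carbon-carbon bond that would be largely made, with the breaking carbon-oxygen bond expected to be stretched to roughly the same length and slightly the shorter of the two.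

Then we turn to the calculated saddle point and ask how the three distances stand. The calculation gives 1.68 Å for C5-C7 and 2.15 Å for C3-O9 and 1.75 Å for C5-O9 at the transition state. The guess that C5-O9 would be slightly shorter than C5-C7 does not hold: it is slightly longer. For the ends of the path we have C5-O9 measuring 1.34 Å at the reactant end of the path and C5-C7 measuring 1.53 Å at the product end of the path.

How far along is each bond? A word on definitions: charges are IAO charges and bond orders are Wiberg bond orders in the IAO basis, at B3LYP-D3(BJ)/def2-SVP. On that scale C5-C7 has made 76% of its change in bond order at the transition state, and C5-O9 has made 55% of its change in bond order. For the ring closure, C3-O9 has made 14% of its change in bond order. As an overall figure, on average the three forming and breaking bonds stand at 48% of their change in bond order. The charges tell us what O9 carries on the way: the calculation gives O9 with a charge of -0.35 e at the reactant end of the path and O9 with a charge of -0.52 e at the transition state. At the carbon it will close on we find C3 with a charge of 0.03 e at the reactant end of the path and C3 with a charge of 0.23 e at the transition state. As for the sequence, along the path C3-O9 lags behind C5-O9, and the path has a single stage.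

What moves at the top? The saddle point has a single imaginary frequency of 359i cm-1, and of the stretching of the three forming and breaking bonds in the imaginary mode, C5-O9 makes up 69%.

Only now do we need energies, and the convention comes with them: what follows is electronic energy at M06-2X/def2-TZVP on geometries from B3LYP-D3(BJ)/def2-SVP in the gas phase wherever nothing else is named, with each barrier counted from the minimum at the reactant end of the path. The calculation gives a barrier of 52.6 kcal/mol in electronic energy above the minimum at the reactant end of the path at M06-2X/def2-TZVP//B3LYP-D3(BJ)/def2-SVP in the gas phase. Across the whole step it gives a reaction energy of 25.4 kcal/mol in electronic energy between the minima at the two ends of the path at M06-2X/def2-TZVP//B3LYP-D3(BJ)/def2-SVP in the gas phase.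

We go through the items one at a time. On the height of the climb: the blind forecast of 52.0 kcal/mol for the barrier in electronic energy above the minimum at the reactant end of the path at M06-2X/def2-TZVP//B3LYP-D3(BJ)/def2-SVP in the gas phase came out 0.6 kcal/mol too low, which counts as a hit. On the place of the saddle point along the path: the blind forecast that the transition state would be late does not hold: the transition state is central. On the new carbon-carbon distance: the blind forecast of 2.05 Å for C5-C7 at the transition state came out 0.37 Å too long. On the ester carbon-oxygen distance: the forecast of 1.95 Å for C5-O9 came out 0.20 Å too long.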